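In `Fc1cccc([C:4]#[N+:7][O-:5])c1.C[C:8]1=[CH:1]C1>>C[C@@:8]12C[C@@H:1]1[O:5][N:7]=[C:4]2c1cccc(F)c1`, two bonds have to be made, C4-C8 and O5-C1, and none has to be broken outright. As drawn, from left to right, this step is a 1,3-dipolar cycloaddition of a nitrile oxide to an alkene. The nitrile oxide on the left has a chain of three atoms: C4 is triple-bonded to N7, which bears a formal positive charge, and N7 is bonded to O5, which bears a formal negative charge. C4 also carries a phenyl ring with fluorine at a meta position. Its partner is a cyclopropene: C8 and C1 are joined by the ring's double bond, and a methylene carbon closes the three-membered ring. C8 carries a methyl group, and C1 carries one hydrogen. On the product side stands a neutral bicyclic molecule with no formal charges. C4-C8 forms at the carbon end of the nitrile oxide, and O5-C1 forms at its oxygen end. C4-N7 drops to a double bond, and C8-C1 drops to a single bond. A five-membered ring of C8, C1, O5, N7 and C4 shares the C8-C1 edge with the three-membered ring. C8 now has four carbon neighbours: the methyl carbon, the methylene carbon, C1 and C4. The product is drawn with defined stereocentres at C8 and C1. The comparison is of electronic energies in the gas phase; a reaction energy is the difference between the separate, relaxed molecules of the two sides; the two levels differ in how the energy is computed, not in the structures: the geometries are those of B3LYP-D3(BJ)/def2-SVP. This step's reaction energy is -67.7 kcal/mol at M06-2X/def2-TZVP and -72.9 kcal/mol at ωB97M-V/def2-TZVP; the shift is -5.2 kcal/mol. Over 1,539 counted steps of this class, shifts run from -5.1 kcal/mol to -3.3 kcal/mol in eight cases of ten, with a median of -4.3 kcal/mol; among those counted, this step lies under that span. On a further step of the class, take 4.3 kcal/mol off the value at M06-2X/def2-TZVP, and the result estimates that step's reaction energy at ωB97M-V/def2-TZVP, allowing 1.0 kcal/mol, that span's farthest reach from its median; it is the shift's spread that the margin measures: how near either level comes to the true value is another matter. Applied to this step, the rule turns -67.7 kcal/mol into -72.0 kcal/mol (less 4.3 kcal/mol); at ωB97M-V/def2-TZVP the calculation gives -72.9 kcal/mol; the two values lie 0.9 kcal/mol apart, inside the margin; a step beyond the span's end nearer the median can still lie inside the margin, which is the span's longer side.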